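Which atoms make up the ring in which the bonds change? The reaction as drawn has to be read before anything else: `CC[N+:9](=[CH2:4])[O-:7].C[C:8](C)=[CH:5]CC#N>>CC[N:9]1[CH2:4][C:8](C)(C)[C@H:5](CC#N)[O:7]1`. The step drawn here, read from left to right, is a 1,3-dipolar cycloaddition of a nitrone to an alkene.

In the nitrone, C4 is a methylene end doubly bonded to N9, N9 carries an ethyl group and the formal positive charge, and O7 carries the formal negative charge. In the alkene, C8 bears two methyl groups, and C5 bears a hydrogen and a cyanomethyl group. Two bonds form: C4-C8 and O7-C5. C4-N9 drops to a single bond, and C8-C5 drops to a single bond. At the saddle point the reacting atoms C4, N9, O7, C5 and C8 form a ring of five atoms, and the shape is exo, with the cyanomethyl group as the reference.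

Before any height is believed, where do the structures come from? The saddle point and the minima on both sides were optimised at B3LYP-D3(BJ)/def2-SVP. Every other level here is a single point on those structures. For the energies, unless something else is named, an energy here is an electronic energy at B3LYP-D3(BJ)/def2-SVP in the gas phase and a barrier is counted from the separated molecules. What has to be known now is how high the barrier is at each level, and what each change of level does to it.

What does an exchange of basis set do, with the functional kept? In electronic energy in the gas phase, the change from B3LYP-D3(BJ)/def2-SVP to B3LYP-D3(BJ)/6-31G(d)//B3LYP-D3(BJ)/def2-SVP moves the barrier, counted from the separated molecules, by 0.1 kcal/mol: the two values count as about the same. A second exchange of basis set puts the same question again. In electronic energy in the gas phase, the change from B3LYP-D3(BJ)/def2-SVP to B3LYP-D3(BJ)/def2-TZVP//B3LYP-D3(BJ)/def2-SVP raises the barrier, counted from the separated molecules, by 5.7 kcal/mol. Now keep that last basis set and exchange the functional as well. In electronic energy in the gas phase, the change from B3LYP-D3(BJ)/def2-SVP to PBE0-D3(BJ)/def2-TZVP//B3LYP-D3(BJ)/def2-SVP raises the barrier, counted from the separated molecules, by 3.9 kcal/mol.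

With the shifts known, what are the barriers themselves? With the saddle point and the minima on both sides kept as optimised at B3LYP-D3(BJ)/def2-SVP, the barrier in electronic energy above the separated molecules in the gas phase comes to 7.1 kcal/mol at B3LYP-D3(BJ)/def2-SVP, 7.2 kcal/mol at B3LYP-D3(BJ)/6-31G(d), 12.8 kcal/mol at B3LYP-D3(BJ)/def2-TZVP and 11.0 kcal/mol at PBE0-D3(BJ)/def2-TZVP.

One question remains: what lies between the two sides of the step, taken in the same sequence of levels? The calculation starts from a -31.8 kcal/mol reaction energy in electronic energy between the separate, relaxed molecules of the two sides at B3LYP-D3(BJ)/def2-SVP in the gas phase. Next comes a -33.0 kcal/mol reaction energy in electronic energy between the separate, relaxed molecules of the two sides at B3LYP-D3(BJ)/6-31G(d)//B3LYP-D3(BJ)/def2-SVP in the gas phase. The second exchange of basis set brings a -24.0 kcal/mol reaction energy in electronic energy between the separate, relaxed molecules of the two sides at B3LYP-D3(BJ)/def2-TZVP//B3LYP-D3(BJ)/def2-SVP in the gas phase. The exchange of functional closes the series with a -32.8 kcal/mol reaction energy in electronic energy between the separate, relaxed molecules of the two sides at PBE0-D3(BJ)/def2-TZVP//B3LYP-D3(BJ)/def2-SVP in the gas phase.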